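On the left of `[CH:5]#[CH:6].C1CCC([S:9][OH:4])C1>>C1CCC([S@@:9]([CH:6]=[CH2:5])=[O:4])C1`, the sulfur S9 of the sulfenic acid holds a cyclopentyl ring on one side and the oxygen O4 on the other, and O4 carries the hydrogen H4. The ring is attached to S9 through a single ring carbon, which has one hydrogen of its own. The partner is ethyne, the bare alkyne: its carbons C5 and C6 are joined by a triple bond, and each carries one hydrogen and no other group. H4 moves across to the alkyne: the O4-H4 bond breaks and the C5-H4 bond forms. At the other alkyne carbon, sulfur attaches as the C6-S9 bond forms. What is new in the product is a vinyl group on sulfur: C5 now bears two hydrogens, C6 bears S9 and one hydrogen, and a double bond joins C5 and C6. S9 now bears O4 as a doubly bonded oxygen, which makes the product a sulfoxide.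

38 reactions that we have computed ourselves make up a card (the numbers of one class's reactions, counted together) of this reaction's class: each is, as drawn, a syn addition of a sulfenic acid to an alkyne over five centres, giving the vinyl sulfoxide; all of them pair ethyne or a terminal alkyne with methanesulfenic acid or another sulfenic acid; they have 5 to 9 non-hydrogen atoms in all. Among the card's reactions the group on the triple bond and the group on the sulfur of a sulfenic acid change. The level is ωB97M-V/def2-TZVP//B3LYP-D3(BJ)/def2-SVP in the gas phase, the energies are electronic, and a barrier counts from the separated molecules. The card's barriers: median 13.2 kcal/mol; eight in ten from 8.6 kcal/mol to 15.7 kcal/mol. The card checks itself: one member is left out and estimated by the median of the rest, and so each in turn; the mean miss is 1.9 kcal/mol, and for 61% of the members the estimate comes within two kcal/mol. The other members' median gives this reaction 13.2 kcal/mol. Computed, this reaction's barrier comes to 13.1 kcal/mol. Of the card's barriers eight in ten fill a range, and this one lies inside it. Estimate and calculation lie 0.1 kcal/mol apart, the estimate too high; on the mean the card errs by 1.9 kcal/mol, so this miss is the smaller. At the saddle point, eight of ten of the card's reactions show C5-H4 at 1.43 Å to 1.59 Å; estimate 1.45 Å, calculation 1.50 Å; eight of ten of the card's reactions show C6-S9 at 2.32 Å to 2.42 Å; estimate 2.38 Å, calculation 2.34 Å; eight of ten of the card's reactions show O4-H4 at 1.08 Å to 1.17 Å; estimate 1.16 Å, calculation 1.13 Å.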